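Here is the step for today, and keep your eye on the atom labels: `CC(C)(C)[CH:5]=[N+:1]=[N-:2].c1cc([C:3]#[CH:4])co1>>CC(C)(C)[C@H:5]1[N:1]=[N:2][CH:4]=[C:3]1c1ccoc1`.

Which bonds have to be made? Two bonds form, C5-C3 and N2-C4. Which have to be broken? As drawn, no bond goes away entirely, but C5-N1 drops to a single bond and C3-C4 drops to a double bond. Now read the two ends. In `CC(C)(C)[CH:5]=[N+:1]=[N-:2]` you see C5 carrying the tert-butyl group and a hydrogen, with a positive formal charge on N1 and a negative one on N2. In `[CH:4]#[C:3]c1ccoc1` C3 carries the furan ring and C4 carries a hydrogen. Follow the labels and you reach `CC(C)(C)[C@H:5]1[N:1]=[N:2][CH:4]=[C:3]1c1ccoc1`, with a five-membered ring of C5, N1, N2, C4 and C3, and the furan ring on C3. The step drawn here, read from left to right, is a 1,3-dipolar cycloaddition of a diazo compound to an alkyne.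

Where do the geometries come from? The saddle point, where the reacting atoms form a ring of five atoms, and the minima on both sides were optimised at B3LYP-D3(BJ)/def2-SVP. Every other level in this case is a single point on those geometries. What is open? How high is the barrier at each level? Which way does each shift run, and by how much? And what becomes of the reaction energy?

The setting, unless another is named: electronic energy, B3LYP-D3(BJ)/def2-SVP, the gas phase, with a barrier measured from the separated molecules.

Take the shifts before the barriers themselves. What does the step to the next level do to the barrier? With B3LYP-D3(BJ)/def2-SVP as the reference, PBE0-D3(BJ)/def2-TZVP//B3LYP-D3(BJ)/def2-SVP gives a barrier, counted from the separated molecules, that is 1.4 kcal/mol higher, in electronic energy in the gas phase. And the step to the other single-point level? With B3LYP-D3(BJ)/def2-SVP as the reference, ωB97X-D/6-311+G(d,p)//B3LYP-D3(BJ)/def2-SVP gives a barrier, counted from the separated molecules, that is 3.1 kcal/mol higher, in electronic energy in the gas phase.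

Now you can write the barriers themselves on the board, in the same order of levels. On the geometries optimised at B3LYP-D3(BJ)/def2-SVP, the saddle point's and those of the minima on both sides, the barrier in electronic energy above the separated molecules in the gas phase comes to 12.1 kcal/mol at B3LYP-D3(BJ)/def2-SVP, 13.5 kcal/mol at PBE0-D3(BJ)/def2-TZVP and 15.2 kcal/mol at ωB97X-D/6-311+G(d,p).

Turn to the two ends of the step. How does `CC(C)(C)[C@H]1N=NC=C1c1ccoc1` compare in energy with the two molecules you started from? The calculation arrives at a -56.3 kcal/mol reaction energy between the separate, relaxed molecules of the two sides, in electronic energy at B3LYP-D3(BJ)/def2-SVP in the gas phase. Next comes a -60.7 kcal/mol reaction energy between the separate, relaxed molecules of the two sides, in electronic energy at PBE0-D3(BJ)/def2-TZVP//B3LYP-D3(BJ)/def2-SVP in the gas phase. The third entry on your board is a -59.1 kcal/mol reaction energy between the separate, relaxed molecules of the two sides, in electronic energy at ωB97X-D/6-311+G(d,p)//B3LYP-D3(BJ)/def2-SVP in the gas phase.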